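Two boranes, `C[B:5](C)[C@@H:7]1[CH:6]=[CH:3][CH:2]=[C:4]1C(F)(F)F` and `C[B:5](C)[C@H:7]1[CH:6]=[CH:3][CH:2]=[C:4]1C1CC1`, each carry a dimethylboryl group on the saturated carbon of a cyclopentadiene ring. Boron, B5, sits on C7, whose ring neighbours are C6 and C4. The step carries it across to C6: B5-C6 forms and B5-C7 breaks. The ring double bonds shift with it: C7-C4 rises to a double bond, C2-C4 drops to a single bond, C3-C2 rises to a double bond and C6-C3 drops to a single bond. The varied group stands on C4, trifluoromethyl in one member and cyclopropyl in the other. C4 gains and loses no bond to boron; it stands next to C7, the carbon that boron leaves.

From the structures one would expect the empty orbital on boron to draw on the pi electrons of the ring while the bond to C7 stretches. A cyclopropyl group on C4 should act as a mild pi donor and strengthen that contact. A trifluoromethyl group there should withdraw density from the diene and weaken it. The forecaster expected an opposing effect in the trifluoromethyl member as boron moved away from the group. The forecaster judged the electronic effect to be the stronger of the two. The forecaster concluded that the cyclopropyl member would have the lower barrier, by a gap that the opposing effect would keep in check.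

What follows is electronic energy at ωB97M-V/def2-TZVP on geometries from B3LYP-D3(BJ)/def2-SVP in the gas phase wherever nothing else is named, with each barrier counted from the reactant at its lowest located minimum. The blind forecast that the cyclopropyl member would have the lower barrier holds: the barrier in electronic energy above the reactant at its lowest located minimum at ωB97M-V/def2-TZVP//B3LYP-D3(BJ)/def2-SVP in the gas phase for the trifluoromethyl member, 5.5 kcal/mol, is higher than that for the cyclopropyl member, 3.0 kcal/mol. On the size of the gap, the blind forecast of 2.0 kcal/mol for the gap by which the cyclopropyl member would lie below the other, both barriers taken in electronic energy above the reactant at its lowest located minimum at ωB97M-V/def2-TZVP//B3LYP-D3(BJ)/def2-SVP in the gas phase, came out 0.5 kcal/mol too small, which counts as a hit. From one member to the other, the barrier in electronic energy above the reactant at its lowest located minimum at ωB97M-V/def2-TZVP//B3LYP-D3(BJ)/def2-SVP in the gas phase of the trifluoromethyl member lies 2.5 kcal/mol above that of the cyclopropyl member.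

The neighbouring carbon C7 directs attention at the transition state to the breaking bond B5-C7. There, B5-C7 at the transition state of the cyclopropyl member, 1.79 Å, is shorter than that bond at the transition state of the trifluoromethyl member, 1.83 Å. At the forming bond, B5-C6 at the transition state of the trifluoromethyl member, 1.79 Å, is longer than that bond at the transition state of the cyclopropyl member, 1.75 Å. Within one saddle point the two bonds can be compared directly: B5-C6 at the transition state of the trifluoromethyl member, 1.79 Å, is shorter than B5-C7, 1.83 Å, and B5-C6 at the transition state of the cyclopropyl member, 1.75 Å, is shorter than B5-C7, 1.79 Å. For the progress of these two bonds, the bond orders are of Wiberg's kind, in the IAO basis, at B3LYP-D3(BJ)/def2-SVP, and the two members are about the same in the share of its change in bond order that B5-C6 has made and the share of its change in bond order that B5-C7 has made, all at the transition state. As for the position along the path, the transition state is central in both members. Where the step ends, the reaction energy in electronic energy between the separate, relaxed molecules of the two sides at ωB97M-V/def2-TZVP//B3LYP-D3(BJ)/def2-SVP in the gas phase for the cyclopropyl member, 0.7 kcal/mol, and that for the trifluoromethyl member, 1.2 kcal/mol, are about the same. In the calculation, the barrier in electronic energy above the reactant at its lowest located minimum at B3LYP-D3(BJ)/def2-SVP in the gas phase for the trifluoromethyl member, 6.6 kcal/mol, is higher than that for the cyclopropyl member, 3.6 kcal/mol.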